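The question is how high the barrier of the step `C[N:8](O)[CH2:1][C:6](C)(C)[C:5]#N>>C[C:6](C)=[CH2:1].C[N:8](O)[C:5]#N` stands at each level of theory, taken on the same optimised structures.

N8-C5 forms, C6-C5 breaks and C1-N8 breaks, while C6-C1 rises to a double bond. In the reactant `C[N:8](O)[CH2:1][C:6](C)(C)[C:5]#N`, C6 carries two methyl groups, the cyano group through C5, and the methylene carbon C1. C1 is bonded to N8, which also bears a methyl group and a hydroxy group. The cyano group passes from C6 to N8 in this step. C1 and C6 leave in `[CH2:1]=[C:6](C)C`, and N8 and C5 end up in `C[N:8](O)[C:5]#N`. At the saddle point the reacting atoms N8, C1, C6 and C5 form a ring of four atoms.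

That saddle point and the minima on both sides were optimised at B3LYP-D3(BJ)/def2-SVP, and each further level is a single point on those geometries. How high is the barrier at the geometry's own level, and where does the product end of the path lie? Energies are given in electronic energy at B3LYP-D3(BJ)/def2-SVP in the gas phase, unless something else is named, and a barrier is counted from the minimum at the reactant end of the path. The calculation gives a barrier in electronic energy above the minimum at the reactant end of the path at B3LYP-D3(BJ)/def2-SVP in the gas phase that comes to 70.0 kcal/mol. For the two ends of the step it has a reaction energy in electronic energy between the minima at the two ends of the path at B3LYP-D3(BJ)/def2-SVP in the gas phase that comes to 20.3 kcal/mol.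

The next level to take is B3LYP/def2-SVP. What does it give on these geometries? On those geometries the step comes out with a barrier in electronic energy above the minimum at the reactant end of the path at B3LYP/def2-SVP//B3LYP-D3(BJ)/def2-SVP in the gas phase that comes to 70.2 kcal/mol. The step then has a reaction energy in electronic energy between the minima at the two ends of the path at B3LYP/def2-SVP//B3LYP-D3(BJ)/def2-SVP in the gas phase that comes to 16.3 kcal/mol. Going from B3LYP-D3(BJ)/def2-SVP to B3LYP/def2-SVP//B3LYP-D3(BJ)/def2-SVP, in electronic energy in the gas phase, moves the barrier, counted from the minimum at the reactant end of the path, by 0.1 kcal/mol, which counts as about the same.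

The remaining level is M06-2X/def2-TZVP, which differs in functional and in basis set. What stands there for the same saddle point? On the same geometries the step comes out with a barrier in electronic energy above the minimum at the reactant end of the path at M06-2X/def2-TZVP//B3LYP-D3(BJ)/def2-SVP in the gas phase that comes to 79.0 kcal/mol. For the two ends of the step it has a reaction energy in electronic energy between the minima at the two ends of the path at M06-2X/def2-TZVP//B3LYP-D3(BJ)/def2-SVP in the gas phase that comes to 23.6 kcal/mol. Going from B3LYP-D3(BJ)/def2-SVP to M06-2X/def2-TZVP//B3LYP-D3(BJ)/def2-SVP, in electronic energy in the gas phase, raises the barrier, counted from the minimum at the reactant end of the path, by 8.9 kcal/mol.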